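`C[C:2](C[C:11](O)(O)[C:4](=O)[OH:12])=[O:7]>>C[C:2]1([OH:7])C[C:11]1(O)O.O=[C:4]=[O:12]` is the first reaction, and `[H]/N=C\[CH:6]([OH:5])[C:1](O)=[O:14]>>[H]/N=C\[C:6](=[O:5])[CH:1](O)[OH:14]` is the second reaction. Nothing is taken on trust here. Each drawing is read atom by atom, and every question is put in plain words.

What goes into the first reaction? One molecule, `C[C:2](C[C:11](O)(O)[C:4](=O)[OH:12])=[O:7]`. It is a chain of five carbons. At one end a methyl group stands on the ketone carbon C2, whose carbonyl oxygen is O7. A methylene group links C2 to C11, a carbon that bears two hydroxyl groups. C11 in turn holds the carboxylic acid group, with C4 its carbon and O12 the oxygen that carries the acid hydrogen H12. Which bonds have to change to reach the right-hand side? O12-H12 breaks and O7-H12 forms: the acid hydrogen passes to the ketone oxygen. C11-C4 breaks, and C11-C2 forms. C2-O7 drops to a single bond, and C4-O12 rises to a double bond. Two bonds form and two break. At the transition state the reacting atoms form a ring of six atoms: C2, O7, H12, O12, C4 and C11. What is there at the end that was absent at the start? A three-membered carbon ring, closed across the methylene group, and a separate molecule of carbon dioxide. The ring product `C[C:2]1([OH:7])C[C:11]1(O)O` carries a methyl group and three hydroxyl groups, one of them on C2, where the ketone oxygen was. The other product, `O=[C:4]=[O:12]`, takes C4 and O12 away with it.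

How high is the climb, and what has to be fixed before a figure means anything? The method, the medium and the starting point come ahead of any energy. The level is ωB97M-V/def2-TZVP on geometries from B3LYP-D3(BJ)/def2-SVP in the gas phase throughout; each barrier is counted from the minimum at the reactant end of the path. And from where do the terms beyond the electronic energy come? Temperature 298.15 K; zero-point and thermal terms from the frequencies at B3LYP-D3(BJ)/def2-SVP. The first reaction's barrier in kcal/mol: electronic energy 59.2; with zero-point energy 56.8; enthalpy 56.4; free energy (harmonic, 1 atm) 57.6; free energy (low modes after Grimme, 1 M) 57.3.

What goes into the second reaction? Again one molecule, `[H]/N=C\[CH:6]([OH:5])[C:1](O)=[O:14]`. It has three carbons in a row. At one end is an imine group, with a hydrogen on its nitrogen. The middle carbon, C6, bears the hydrogen H6 and a hydroxyl group made of O5 and H5. At the other end is a carboxylic acid group, with C1 its carbon and O14 its carbonyl oxygen. Which bonds change? C6-H6 breaks and C1-H6 forms: a hydrogen moves from one carbon to its neighbour. O5-H5 breaks and O14-H5 forms: the hydroxyl hydrogen passes to the acid's carbonyl oxygen. C6-O5 rises to a double bond, and C1-O14 drops to a single bond. Two bonds form and two break here too, and at the transition state the reacting atoms form a ring of six atoms: C6, H6, C1, O14, H5 and O5. The product `[H]/N=C\[C:6](=[O:5])[CH:1](O)[OH:14]` has a ketone at C6, while C1 now bears two hydroxyl groups and the former H6. The imine group stands unchanged on both sides of the arrow. The barrier of the second reaction, kind by kind, in kcal/mol: 58.1 (electronic energy), 54.0 (with zero-point energy), 53.7 (enthalpy), 54.5 (free energy, harmonic, 1 atm), 54.3 (free energy, low modes after Grimme, 1 M).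

What do the drawings show side by side? Both molecules carry a carboxylic acid group, and in both a carbonyl oxygen receives a hydrogen from a hydroxyl oxygen. The roles of the acid group differ. In one drawing it gives up its hydrogen and departs; in the other its carbonyl oxygen takes a hydrogen and its carbon takes a second one. One reaction trades a carbon-carbon bond for another and closes a carbon ring. The other trades one carbon-hydrogen bond for another and closes no ring. One of the two molecules holds nitrogen, and the other holds none.

On which count do the two part, and on which do they stand alike? The first reaction's one reactant molecule ends as two molecules, the second reaction's stays one; in both a hydrogen is among the atoms whose bonds form or break. What does zero-point energy do to each barrier? In the calculation, zero-point energy shifts the second reaction's barrier by -4.1 kcal/mol and the first reaction's by -2.4 kcal/mol; 1.7 kcal/mol lies between the two steps, and the lower one is the second reaction's. And the next step but one, from enthalpy to free energy? Here from enthalpy to free energy (harmonic, 1 atm) the first reaction's barrier shifts by +1.2 kcal/mol and the second's by +0.8 kcal/mol: the two steps are about the same. Where does each zero-point step stand among computed reactions of its own kind? To begin, -2.4 kcal/mol is the first reaction's zero-point step; the 1,588 computed reactions in which one molecule ends as more have a median of -4.2 kcal/mol, with the first tenth at -6.1 kcal/mol and the last at -2.3 kcal/mol: it lies between the two tenths. Next, among the 5,363 computed reactions in which one molecule stays one the zero-point step has a median of -2.2 kcal/mol and its first and last tenth at -3.9 kcal/mol and -0.9 kcal/mol: the second reaction's, -4.1 kcal/mol, lies below the first. Does the choice of standard state touch either figure? A move of the standard state from 1 atm to 1 M changes neither free-energy barrier: one species goes in and one saddle point comes out in each reaction. Which barrier stands above the other, and by what gap in each kind of energy? By the computed figures, the first reaction's barrier is the higher in both: by 1.1 kcal/mol in electronic energy and by 3.0 kcal/mol in free energy (low modes after Grimme, 1 M), a gap wider by 1.9 kcal/mol. How does this pair stand against other pairs of its kind? For these two, the zero-point step is not the lower for the reaction whose molecule ends as more: against the run of pairs of this kind, of which 73 in 100 show it.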